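I start with the drawing in front of me: `C/[N:5]=[C:1](\c1ccc(-c2ccccc2Cl)cc1)[N:2]=[N+:3]=[N-:9]>>C[n:5]1[c:1](-c2ccc(-c3ccccc3Cl)cc2)[n:2][n:3][n:9]1`. The first thought of the forecaster was that this step would need no bond to break. The step drawn here, read from left to right, is an azide-tetrazole ring closure.

I fix the atoms before anything else. N5 is bonded to C1 and to the methyl carbon. C1 also carries the aryl group, and the chlorine sits on the outer ring of that aryl group. N2 is the chain atom on C1. N3 is the middle of the chain, with a formal plus charge as drawn. N9 is the end of the chain, with a formal minus charge as drawn. The product holds a five-membered ring of four nitrogens and one carbon. N5-N9 is the new bond that closes it. The atoms of C1-N2, N5-C1 and N3-N9 stay joined on both sides of the arrow. The methyl group and the aryl group keep their places.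

Now the reasoning from the structures alone. The forecaster reasoned that the step would be a redistribution of electrons around the one new bond. It expected the lone pair on N5 to point toward the chain, ready to engage N9. It thought the methyl group would help that attack slightly. It expected the aryl group to stabilize the open form and raise the barrier a little. It judged the chlorine too remote to matter beyond a small pull. It assumed that swinging N9 toward N5 would cost a little. The forecaster argued that the product should gain stabilization from its ring. The forecaster inferred one figure for the barrier from these items.

The geometry came next in that reasoning. The forecaster pictured N5 and N9 inside van der Waals contact at the saddle point, still distant from the final ring bond. It reasoned that the structure would lie midway between open chain and closed ring, and it concluded that the transition state would be central.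

I turn to the calculation, and I take the geometry first. The saddle point has a single imaginary frequency of 283i cm-1. What is the shape of the route through it? The path runs in one stage.

How far apart are N5 and N9 at the saddle point? The optimised structure has N5-N9 measuring 2.20 Å at the transition state. The forecast of 1.95 Å for N5-N9 came out 0.25 Å too short. The closed ring gives me N5-N9 measuring 1.35 Å at the product end of the path.

Distances alone leave me short of a scale for the electrons, and I want one now. Here, bond orders are Wiberg bond orders in the IAO basis and charges are IAO charges, at B3LYP-D3(BJ)/def2-SVP. I look at the two ends of the new bond. N5 shows -0.32 e on N5 at the reactant end of the path and then -0.25 e on N5 at the transition state. N9 shows -0.13 e on N9 at the reactant end of the path and then -0.08 e on N9 at the transition state.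

Next, how far have the bonds come? At the saddle point I find N5-N9 with a bond order of 0.32. Around the ring I find C1-N2 with a bond order of 1.08, N5-C1 with a bond order of 1.74 and N3-N9 with a bond order of 2.21. N5-N9 has covered 23% of the way to its product bond order. The blind forecast that the transition state would be central does not hold: this is an early transition state.

That leaves the energy, and I need its convention stated. Throughout, energies are given in electronic energy at ωB97M-V/def2-TZVP//B3LYP-D3(BJ)/def2-SVP in the gas phase, unless something else is named, and a barrier is counted from the reactant at its lowest located minimum. I take the two ends of the arrow to begin with. Between them the calculation places a reaction energy in electronic energy between the separate, relaxed molecules of the two sides at ωB97M-V/def2-TZVP//B3LYP-D3(BJ)/def2-SVP in the gas phase that comes to -23.6 kcal/mol.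

What does a surrounding medium do to the climb? Going from the gas phase to a conductor-like polarizable continuum model of toluene at B3LYP-D3(BJ)/def2-SVP, in electronic energy, moves the barrier, counted from the reactant at its lowest located minimum, by 0.3 kcal/mol, which counts as about the same. Going from the gas phase to the SMD (solvation model based on density) continuum model of toluene at B3LYP-D3(BJ)/def2-SVP, in electronic energy, moves the barrier, counted from the reactant at its lowest located minimum, by 0.9 kcal/mol, which counts as about the same. Going from the gas phase to a conductor-like polarizable continuum model of acetonitrile at B3LYP-D3(BJ)/def2-SVP, in electronic energy, moves the barrier, counted from the reactant at its lowest located minimum, by 0.6 kcal/mol, which counts as about the same. Going from the gas phase to the SMD (solvation model based on density) continuum model of acetonitrile at B3LYP-D3(BJ)/def2-SVP, in electronic energy, lowers the barrier, counted from the reactant at its lowest located minimum, by 1.2 kcal/mol.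

Now the climb itself, method by method. With the saddle point and the minima on both sides kept as optimised at B3LYP-D3(BJ)/def2-SVP, the barrier in electronic energy above the reactant at its lowest located minimum in the gas phase comes to 13.0 kcal/mol at B3LYP-D3(BJ)/def2-SVP, 13.7 kcal/mol at B3LYP-D3(BJ)/def2-TZVP, 16.7 kcal/mol at M06-2X/def2-TZVP, 13.5 kcal/mol at PBE0-D3(BJ)/def2-SVP and 13.8 kcal/mol at ωB97M-V/def2-TZVP. The blind forecast of 19.0 kcal/mol for the barrier in electronic energy above the reactant at its lowest located minimum at ωB97M-V/def2-TZVP//B3LYP-D3(BJ)/def2-SVP in the gas phase came out 5.2 kcal/mol too high.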